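`CC(C)(C)[N:6]=[N+:9]=[N-:3].FC(F)C[C:4]#[CH:1]`

Which bonds does this step have to make, which does it lose, and what sits at the atoms that react?

The bonds to make are N6-C4 and N3-C1, and the step as drawn is `CC(C)(C)[N:6]=[N+:9]=[N-:3].FC(F)C[C:4]#[CH:1]>>CC(C)(C)[n:6]1[n:9][n:3][cH:1][c:4]1CC(F)F`. The step drawn here, read from left to right, is a 1,3-dipolar cycloaddition of an azide to an alkyne.

Two molecules stand on the left. The azide `CC(C)(C)[N:6]=[N+:9]=[N-:3]` carries a tert-butyl group on N6, and its chain of three nitrogens has a formal plus charge on the middle atom, N9, and a formal minus charge on the terminal atom, N3. The alkyne `[CH:1]#[C:4]CC(F)F` has its triple bond between C1 and C4: C1 is the end carbon and bears one hydrogen, while C4 bears a methylene group that leads on to a carbon with two fluorines. One molecule stands on the right, the triazole `CC(C)(C)[n:6]1[n:9][n:3][cH:1][c:4]1CC(F)F`, with a five-membered ring of N6, N9, N3, C1 and C4 and no formal charges. N6-C4 joins the nitrogen with the tert-butyl group to the carbon with the methylene group, and these two substituents stand on neighbouring ring atoms. N3-C1 joins the terminal nitrogen to the carbon with the hydrogen. No bond breaks outright in the drawing. N6-N9, double on the left, drops to a single bond, and C4-C1, a triple bond on the left, is a ring bond on the right.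

One set of geometries, optimised at B3LYP-D3(BJ)/def2-SVP, serves both levels; each reaction energy is taken between the separate, relaxed molecules of the two sides; the energies are electronic, in the gas phase. At B3LYP/def2-SVP this step's reaction energy is -63.6 kcal/mol; at B3LYP-D3(BJ)/def2-SVP it is -71.3 kcal/mol; that is a shift of -7.7 kcal/mol. In this class, with 427 steps counted, the same change of level shifts the reaction energy by -6.7 kcal/mol in the median, by -8.2 kcal/mol to -5.3 kcal/mol in eight of ten; this step, one of those counted, lies inside that span. With a further step of this class in hand, the class's rule gives that step's reaction energy at B3LYP-D3(BJ)/def2-SVP as the one at B3LYP/def2-SVP less 6.7 kcal/mol, give or take 1.5 kcal/mol, as far as that span reaches from the median; that margin is on the change of level alone. For this step the rule yields -63.6 kcal/mol less 6.7 kcal/mol, that is -70.3 kcal/mol; at B3LYP-D3(BJ)/def2-SVP the calculation gives -71.3 kcal/mol, 1.0 kcal/mol away, inside the margin.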